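Exam question: for `O=CC[N:4]1CCCC1.N#C[CH2:8][Br:1]>>N#C[CH2:8][N+:4]1(CC=O)CCCC1.[Br-:1]`, how long are the two changing bonds at the transition state, what does that transition state look like, and how high is the barrier?

Seeing the structures, the forecaster pictured the ring nitrogen N4 attacking C8 from the back, with bromide departing. As drawn, from left to right, this step is a Menshutkin reaction (an amine with an alkyl halide). Partner A is `O=CC[N:4]1CCCC1`, which bears N4, and partner B is `N#C[CH2:8][Br:1]`, which bears Br1 and C8. In partner A, N4 is a member of a five-membered ring and carries a methylene group that bears the aldehyde group. In partner B, C8 bears the cyano group and Br1. Two bonds are at stake: N4-C8 forms and C8-Br1 breaks.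

The forecaster reasoned that the carbonyl group should draw a little density away from N4 and make it slightly less nucleophilic. It thought the five-membered ring would keep the lone pair on N4 accessible. The forecaster judged that the cyano group should activate C8 by stabilising the partial negative charge on that carbon. It also expected bromide to be a good leaving group. The forecaster argued that charge should separate along the path and that the polar medium should ease the climb from the neutral complex. On the barrier, the forecaster concluded that these features should make the step easy to pass and put a figure on it. For the geometry, one would expect a good leaving group at a primary carbon to give a clearly stretched C8-Br1 bond. The forecaster expected the N4-C8 bond to be still long at the same point. It reasoned that the electron-poor carbon and the polar medium should be offset by the ionic products, and it concluded that the transition state should be central.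

Now to the calculation, geometry coming ahead of energy. Along the path the bonds change in one stage. The new bond comes to N4-C8 at 1.51 Å at the product end of the path, and the saddle point has N4-C8 at 2.23 Å at the transition state. The forecast of 2.05 Å for N4-C8 came out 0.18 Å too short. Turning to the bond that breaks, the path starts from C8-Br1 at 1.98 Å at the reactant end of the path and reaches C8-Br1 at 2.44 Å at the transition state. The forecast of 2.45 Å for C8-Br1 came out 0.01 Å too long, which counts as a hit. Around C8, the optimised structure has an angle N4-C8-Br1 of 172° at the transition state.

The bond orders are of Wiberg's kind, in the IAO basis and the charges are IAO charges, at B3LYP-D3(BJ)/ma-def2-SVP (with p functions on hydrogen). How far have the two bonds come at the saddle point? The structure there has N4-C8 with a bond order of 0.32 at the transition state and C8-Br1 with a bond order of 0.49. N4-C8 has covered 33% of the way to its product bond order, and C8-Br1 has covered 49% of the way to its product bond order. On average the two forming and breaking bonds stand at 41% of their change in bond order. The blind forecast that the transition state would be central holds: this is a central transition state.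

Next come the electrons. Between the frontier orbitals of the separate partners, the gap from the HOMO of partner A to the LUMO of partner B at B3LYP-D3(BJ)/ma-def2-SVP (with p functions on hydrogen), 4.4 eV, is smaller than the gap from the HOMO of partner B to the LUMO of partner A at B3LYP-D3(BJ)/ma-def2-SVP (with p functions on hydrogen), 7.1 eV. At the saddle point, partner A has given up 0.37 e of charge at the transition state, and partner B has taken up 0.37 e of charge at the transition state. The halogen atom shows -0.07 e on Br1 at the reactant end of the path and -0.51 e on Br1 at the transition state.

The last question is the energy. The level is ωB97M-V/def2-TZVP//B3LYP-D3(BJ)/ma-def2-SVP (with p functions on hydrogen) in a conductor-like polarizable continuum model of acetonitrile and the energies are given in electronic energy, unless something else is named; a barrier is counted from the complex of the two partners; the geometries were optimised in that medium too. Over the whole step the calculation finds a reaction energy in electronic energy between the minima at the two ends of the path at ωB97M-V/def2-TZVP//B3LYP-D3(BJ)/ma-def2-SVP (with p functions on hydrogen) in a conductor-like polarizable continuum model of acetonitrile that comes to -17.9 kcal/mol. To get across, the two partners have to pass a barrier of 17.5 kcal/mol in electronic energy above the complex of the two partners at ωB97M-V/def2-TZVP//B3LYP-D3(BJ)/ma-def2-SVP (with p functions on hydrogen) in a conductor-like polarizable continuum model of acetonitrile. The blind forecast of 21.0 kcal/mol for the barrier in electronic energy above the complex of the two partners at ωB97M-V/def2-TZVP//B3LYP-D3(BJ)/ma-def2-SVP (with p functions on hydrogen) in a conductor-like polarizable continuum model of acetonitrile came out 3.5 kcal/mol too high.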